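Bonds to make and break in `C1C[C@@H:1]([O:3][CH:4]=[CH2:7])[CH:8]=[CH:6]C1>>C1C[CH:1]=[CH:8][C@@H:6]([CH2:7][CH:4]=[O:3])C1`: C7-C6 forms and O3-C1 breaks.
The step drawn here, read from left to right, is a Claisen-type [3,3]-sigmatropic rearrangement of an allyl vinyl or allyl aryl ether, sulfide or amine.
Left side: a cyclohexene ring of six carbons, its double bond between C8 and C6. C1, bonded to C8, is a ring carbon carrying one hydrogen and the ether oxygen O3, and it is the stereocentre of this molecule. O3 links on to a vinyl group: C4 with one hydrogen, and C7 as the methylene end. C6 here is an alkene carbon with one hydrogen. Right side: a cyclohexene ring again, now with an aldehyde side chain. C1-C8 rises to a double bond, and C8-C6 drops to a single bond. C6 is the stereocentre on this side, with one hydrogen and the two-carbon side chain, C7 as its methylene and C4 as the aldehyde carbon. C4-O3 rises to a double bond, and C7-C4 drops to a single bond.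
Electronic energies in the gas phase are used throughout; the geometries come from B3LYP-D3(BJ)/def2-SVP and stay the same at both levels; reaction energies are differences between the reactant and the product, each at its lowest located minimum.
For this step the calculation gives a reaction energy of -13.1 kcal/mol at M06-2X/def2-TZVP and of -15.3 kcal/mol at ωB97M-V/def2-TZVP; the shift is -2.2 kcal/mol.
For this class (2,197 counted steps), shifts run from -3.4 kcal/mol to -1.4 kcal/mol in eight cases of ten, with a median of -2.6 kcal/mol; this step is among those counted and lies inside that span.
As to a further step of the class, take 2.6 kcal/mol off its reaction energy at M06-2X/def2-TZVP to estimate the one at ωB97M-V/def2-TZVP, allowing 1.2 kcal/mol (how far that span reaches from its median); the margin is on the shift between the two levels alone, not on how accurate either level is.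
For this step the rule yields -13.1 kcal/mol less 2.6 kcal/mol, that is -15.7 kcal/mol, where ωB97M-V/def2-TZVP gives -15.3 kcal/mol; the difference, 0.4 kcal/mol, is inside the margin.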